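`C=[C:9](/[C:8](N)=[CH:3]\C)[N:5](C)N`

Bonds for this step: N5-C3 forms, and that is the one new bond. Nothing is marked as breaking. The reaction as drawn is `C=[C:9](/[C:8](N)=[CH:3]\C)[N:5](C)N>>C=[C:9]1[C-:8](N)[C@H:3](C)[N@@+:5]1(C)N`.

Reading the reactant `C=[C:9](/[C:8](N)=[CH:3]\C)[N:5](C)N`: C9 carries a terminal methylene group and N5. N5 itself holds a methyl group and an amino group. C9 is joined to C8, which bears an amino group and is drawn with a double bond to C3. C3 carries a methyl group and one hydrogen. The chain N5, C9, C8, C3 is already connected, so joining the two ends closes a ring.

Reading the product `C=[C:9]1[C-:8](N)[C@H:3](C)[N@@+:5]1(C)N`: a four-membered ring made of C9, C8, C3 and N5. N5 now has four substituents and a formal positive charge. C8 is drawn with a formal negative charge, and C8-C3 drops to a single bond in the drawing. The methylene group on C9 stays outside the ring.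

Questions to keep in view. How high is the barrier for closing this ring with separated formal charges? How far do the barrier values differ among the four levels applied to the same stationary points? What does the dispersion term do here?

Convention for everything that comes next: the level is B3LYP-D3(BJ)/def2-SVP in the gas phase and the energies are given in electronic energy, unless something else is named; a barrier is counted from the minimum at the reactant end of the path.

Barriers next. In the calculation, with the saddle point and the minima on both sides kept as optimised at B3LYP-D3(BJ)/def2-SVP, the barrier in electronic energy above the minimum at the reactant end of the path in the gas phase comes to 69.6 kcal/mol at B3LYP-D3(BJ)/def2-SVP, 70.2 kcal/mol at B3LYP/def2-SVP, 70.1 kcal/mol at M06-2X/def2-TZVP and 69.4 kcal/mol at ωB97M-V/def2-TZVP.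

Reaction energies, same order of levels. At the geometry's own level the ring closure has a 57.1 kcal/mol reaction energy in electronic energy between the minima at the two ends of the path at B3LYP-D3(BJ)/def2-SVP in the gas phase. Leaving out the dispersion term gives a 57.9 kcal/mol reaction energy in electronic energy between the minima at the two ends of the path at B3LYP/def2-SVP//B3LYP-D3(BJ)/def2-SVP in the gas phase. The third level yields a 54.0 kcal/mol reaction energy in electronic energy between the minima at the two ends of the path at M06-2X/def2-TZVP//B3LYP-D3(BJ)/def2-SVP in the gas phase. The fourth level comes with a 53.8 kcal/mol reaction energy in electronic energy between the minima at the two ends of the path at ωB97M-V/def2-TZVP//B3LYP-D3(BJ)/def2-SVP in the gas phase.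

Now the shifts against the geometry's own level. On the dispersion term: at B3LYP-D3(BJ)/def2-SVP, in electronic energy, the D3(BJ) dispersion term moves the barrier, counted from the minimum at the reactant end of the path, by 0.6 kcal/mol, which counts as about the same. Next level in line: going from B3LYP-D3(BJ)/def2-SVP to M06-2X/def2-TZVP//B3LYP-D3(BJ)/def2-SVP, in electronic energy in the gas phase, moves the barrier, counted from the minimum at the reactant end of the path, by 0.5 kcal/mol, which counts as about the same. And the remaining one: going from B3LYP-D3(BJ)/def2-SVP to ωB97M-V/def2-TZVP//B3LYP-D3(BJ)/def2-SVP, in electronic energy in the gas phase, moves the barrier, counted from the minimum at the reactant end of the path, by 0.2 kcal/mol, which counts as about the same.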